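Before asking anything of the numbers, it is worth fixing what the two paths have in common. Both begin from the same pair of molecules: `Cl[C:5]#[N+:2][O-:4]`, a linear chain of three reacting atoms C5, N2 and O4 with a chlorine on C5, a formal positive charge on N2 and a formal negative charge on O4; and `C[Si](C)(C)/[CH:9]=[CH:3]\C`, an alkene whose C9 bears the trimethylsilyl group and whose C3 bears a methyl group. In both paths the ends of the three-atom chain, C5 and O4, each bond to one alkene carbon, and the product is a five-membered ring. At the transition state the reacting atoms form a ring of five atoms in both cases.

The fork lies in which end meets which carbon. On the trimethylsilyl-bearing carbon at carbon path, C5-C9 forms and O4-C3 forms, giving `C[C@H:3]1[O:4][N:2]=[C:5](Cl)[C@H:9]1[Si](C)(C)C`. On the trimethylsilyl-bearing carbon at oxygen path, C5-C3 forms and O4-C9 forms, giving `C[C@@H:3]1[C:5](Cl)=[N:2][O:4][C@@H:9]1[Si](C)(C)C`. In the drawn structures the triple bond C5-N2 becomes a double bond in either product, and the alkene double bond drops to a single bond.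

What has to be known, then? Where along the way does each transition state lie? Do the bond changes of each path keep pace with one another? How is charge spread over the two alkene carbons at the saddle point? How high is each barrier from the common zero, and how does each product sit in energy?

A word on the measures comes ahead of the answers: the bond orders are of Wiberg's kind, in the IAO basis and the charges are IAO charges, at B3LYP-D3(BJ)/def2-SVP. On the matter of position, the transition state is early in both paths. On what is shared at the saddle points, the two paths are about the same in the mean share of their change in bond order that the two forming bonds have made, the charge on C5 and the charge on O4, all at the transition state.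

What differs is the next thing to look at. For the evenness of the bond changes, the optimised saddle point has a synchronicity of 0.92 at the transition state of the trimethylsilyl-bearing carbon at carbon path. Its rival has a synchronicity of 0.87 at the transition state of the trimethylsilyl-bearing carbon at oxygen path.

Now the alkene carbons. Where C9 meets C5, the saddle point carries a charge of -0.44 e on C9 at the transition state of the trimethylsilyl-bearing carbon at carbon path and a charge of -0.06 e on C3. Where C9 meets O4, it carries a charge of -0.40 e on C9 at the transition state of the trimethylsilyl-bearing carbon at oxygen path and a charge of -0.11 e on C3.

Only now do energies enter, and a sceptic asks what exactly they are: unless something else is named, an energy here is an electronic energy at ωB97M-V/def2-TZVP on geometries from B3LYP-D3(BJ)/def2-SVP in the gas phase, and a barrier is counted from the separated molecules. Counted in that way, the barrier in electronic energy above the separated molecules at ωB97M-V/def2-TZVP//B3LYP-D3(BJ)/def2-SVP in the gas phase on the trimethylsilyl-bearing carbon at carbon path, 7.1 kcal/mol, and that on the trimethylsilyl-bearing carbon at oxygen path, 7.3 kcal/mol, are about the same. As for the gap itself, the barrier in electronic energy above the separated molecules at ωB97M-V/def2-TZVP//B3LYP-D3(BJ)/def2-SVP in the gas phase of the trimethylsilyl-bearing carbon at oxygen path and that of the trimethylsilyl-bearing carbon at carbon path lie 0.2 kcal/mol apart, which counts as about the same.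

Does the geometry's own level tell anything else about the two barriers? In the calculation, the barrier in electronic energy above the separated molecules at B3LYP-D3(BJ)/def2-SVP in the gas phase on the trimethylsilyl-bearing carbon at carbon path, 1.0 kcal/mol, and that on the trimethylsilyl-bearing carbon at oxygen path, 1.2 kcal/mol, are about the same.

What of the two products? On the product side, the reaction energy in electronic energy between the separate, relaxed molecules of the two sides at ωB97M-V/def2-TZVP//B3LYP-D3(BJ)/def2-SVP in the gas phase on the trimethylsilyl-bearing carbon at carbon path, -63.3 kcal/mol, is lower than that on the trimethylsilyl-bearing carbon at oxygen path, -59.3 kcal/mol.

That leaves the verdict on the fork: the trimethylsilyl-bearing carbon at carbon path and the trimethylsilyl-bearing carbon at oxygen path lie too close to name a winner.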